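A para-chlorophenyl ring and a hydrogen sit on one reacting carbon, and a methylthio group sits on another, in the step as drawn: `Clc1ccc(/[CH:7]=[S+:5]/[O-:6])cc1.CS[C:2]#[CH:3]>>CS[C:2]1=[CH:3][O:6][S:5][C@H:7]1c1ccc(Cl)cc1`. The step drawn here, read from left to right, is a 1,3-dipolar cycloaddition of a sulfine (a thiocarbonyl oxide) to an alkyne.

The sulfine `[O-:6]/[S+:5]=[CH:7]/c1ccc(Cl)cc1` is a chain of three atoms: C7 is double-bonded to S5, and S5 is singly bonded to O6. As drawn, S5 carries a formal positive charge and O6 a formal negative one. C7 bears a hydrogen and the chlorophenyl ring, with the chlorine para to the point of attachment; S5 and O6 bear nothing beyond the chain. The alkyne `[CH:3]#[C:2]SC` is terminal: C3 bears a hydrogen, and C2 bears the sulfur of the methylthio group. The two ends of the C2-C3 triple bond thus carry different substituents.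

Two bonds form between the molecules. C7 joins C2 in the new bond C7-C2, and O6 joins C3 in the new bond O6-C3. This pairing places the sulfine carbon on the alkyne carbon that carries the methylthio group, and the sulfine oxygen on the alkyne carbon that carries the hydrogen. C7-S5 drops to a single bond, and C2-C3, a triple bond in the alkyne, is drawn as a double bond in the product.

The product `CS[C:2]1=[CH:3][O:6][S:5][C@H:7]1c1ccc(Cl)cc1` is a five-membered ring of C2, C3, O6, S5 and C7, and it carries no formal charges. In it, S5 is bonded to C7 and O6, and C7 is a stereocentre of defined configuration, bearing its hydrogen and the chlorophenyl ring. The ring double bond joins C2, with its methylthio group, to C3, with its hydrogen and its new bond to O6.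

Gas phase, electronic energies, barriers from the separated molecules; the geometries come from B3LYP-D3(BJ)/def2-SVP. This step's barrier reads 6.8 kcal/mol at B3LYP-D3(BJ)/def2-SVP and 14.5 kcal/mol at B3LYP-D3(BJ)/def2-TZVP, a move by +7.7 kcal/mol. Of its class 511 steps are computed alike: for them that move has a median of +8.2 kcal/mol, and eight of ten lie between +6.9 kcal/mol and +9.8 kcal/mol: this step lies inside that span. Add the class's median to a barrier at B3LYP-D3(BJ)/def2-SVP: in eight of ten or more of these steps the sum lay within 1.6 kcal/mol of the barrier at B3LYP-D3(BJ)/def2-TZVP; on a next step of the class allow for as much. For this step the sum is 15.0 kcal/mol and the barrier at B3LYP-D3(BJ)/def2-TZVP 14.5 kcal/mol: 0.5 kcal/mol apart, within the allowance.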